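`c1cc([C@@H:2]([CH:6]=[CH2:3])[S:1][C:9]#[N:7])co1`

Start with the ring of reacting atoms at the saddle point: six atoms, S1, C9, N7, C3, C6 and C2, and you can trace each of them through the reaction as drawn, `c1cc([C@@H:2]([CH:6]=[CH2:3])[S:1][C:9]#[N:7])co1>>c1cc(/[CH:2]=[CH:6]\[CH2:3][N:7]=[C:9]=[S:1])co1`. What do you see on the left? C2 carries the furan ring, S1 and C6. C6 is joined to C3 by a double bond. S1 is joined to C9, and C9 is joined to N7 by a triple bond. What has to change to reach the right side? S1-C2 breaks and N7-C3 forms, in the same step. C6-C3 drops to a single bond, C2-C6 rises to a double bond, and C9-S1 rises to a double bond. N7-C9, triple on the left, stands double on the right.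

The step drawn here, read from left to right, is a [3,3]-sigmatropic rearrangement of an allylic cyanate or thiocyanate to an isocyanate or isothiocyanate.

Now to the calculation. The saddle point and the minima on both sides were optimised at B3LYP-D3(BJ)/def2-SVP in the gas phase, and every other level you meet here is a single point on those geometries. So three questions are open. How high is the barrier at the geometry's own level? What do the other levels give for this one saddle point? And what happens to the energy of the whole step? Before any answer, one convention: energies are given in electronic energy at B3LYP-D3(BJ)/def2-SVP in the gas phase and a barrier is counted from the reactant at its lowest located minimum, unless something else is named.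

To begin, the step has a 14.2 kcal/mol barrier above the reactant at its lowest located minimum, in electronic energy at B3LYP-D3(BJ)/def2-SVP in the gas phase. Swap the basis set alone, and you have a 13.0 kcal/mol barrier above the reactant at its lowest located minimum, in electronic energy at B3LYP-D3(BJ)/6-31G(d)//B3LYP-D3(BJ)/def2-SVP in the gas phase. Swap the functional alone, and you have an 18.4 kcal/mol barrier above the reactant at its lowest located minimum, in electronic energy at PBE0-D3(BJ)/def2-SVP//B3LYP-D3(BJ)/def2-SVP in the gas phase. Swap both, and you have a 19.6 kcal/mol barrier above the reactant at its lowest located minimum, in electronic energy at PBE0-D3(BJ)/def2-TZVP//B3LYP-D3(BJ)/def2-SVP in the gas phase.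

And the whole step, from reactant to product? First comes a reaction energy that comes to -15.4 kcal/mol between the reactant and the product, each at its lowest located minimum, in electronic energy at B3LYP-D3(BJ)/def2-SVP in the gas phase. With the basis set swapped, you get a reaction energy that comes to -13.5 kcal/mol between the reactant and the product, each at its lowest located minimum, in electronic energy at B3LYP-D3(BJ)/6-31G(d)//B3LYP-D3(BJ)/def2-SVP in the gas phase. With the functional swapped, you get a reaction energy that comes to -16.5 kcal/mol between the reactant and the product, each at its lowest located minimum, in electronic energy at PBE0-D3(BJ)/def2-SVP//B3LYP-D3(BJ)/def2-SVP in the gas phase. With both swapped, you get a reaction energy that comes to -11.5 kcal/mol between the reactant and the product, each at its lowest located minimum, in electronic energy at PBE0-D3(BJ)/def2-TZVP//B3LYP-D3(BJ)/def2-SVP in the gas phase.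

Now set each barrier against the geometry's own level, in the same order. With the basis set swapped, going from B3LYP-D3(BJ)/def2-SVP to B3LYP-D3(BJ)/6-31G(d)//B3LYP-D3(BJ)/def2-SVP, in electronic energy in the gas phase, lowers the barrier, counted from the reactant at its lowest located minimum, by 1.2 kcal/mol. With the functional swapped, going from B3LYP-D3(BJ)/def2-SVP to PBE0-D3(BJ)/def2-SVP//B3LYP-D3(BJ)/def2-SVP, in electronic energy in the gas phase, raises the barrier, counted from the reactant at its lowest located minimum, by 4.2 kcal/mol. With both swapped, going from B3LYP-D3(BJ)/def2-SVP to PBE0-D3(BJ)/def2-TZVP//B3LYP-D3(BJ)/def2-SVP, in electronic energy in the gas phase, raises the barrier, counted from the reactant at its lowest located minimum, by 5.4 kcal/mol.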